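The forecaster could see the two structures, the bonds that change, the level of theory, the medium and the question. What could it not see? Any number of the calculation. You get the same view now: `C1CC[S:2]CC1.C[CH:6](C)[Cl:1]>>C[CH:6](C)[S+:2]1CCCCC1.[Cl-:1]`. The step drawn here, read from left to right, is a bimolecular alkylation of a sulfide by an alkyl halide to a sulfonium salt. Partner A is `C1CC[S:2]CC1`, which bears S2, and partner B is `C[CH:6](C)[Cl:1]`, which bears Cl1 and C6.

Read the drawing with me. S2 sits in a saturated ring of six atoms, five carbons and the sulfur. C6 carries two methyl groups and Cl1. Two neutral molecules stand on the left. On the right you find a sulfonium cation, with the positive charge on S2, and a chloride anion. S2-C6 forms and C6-Cl1 breaks in the same step.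

What would you expect from that much? The forecaster reasoned that the two methyl groups on C6 would get in the way of the sulfur and raise the barrier. It reasoned that the soft sulfur would be well matched to the soft carbon-chlorine bond. The forecaster inferred a figure for the barrier from those two points. And the shape of the transition state? The forecaster argued that the ions would lie above the separated neutrals, so the transition state should lean toward the product side. The forecaster pictured C6-Cl1 as clearly stretched and S2-C6 as still long, and it guessed a length for each. The forecaster concluded that the transition state would be late.

That is all the reasoning from the structures. Now turn to the calculation, and take the geometry before any energy. Begin with the bond that breaks. The optimised structure has C6-Cl1 measuring 1.86 Å at the reactant end of the path. Where has it gone at the saddle point? You find C6-Cl1 measuring 2.53 Å at the transition state, and the forecast of 2.42 Å for C6-Cl1 was 0.11 Å too short, which counts as a hit.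

For the forming bond, the reference is S2-C6 measuring 1.86 Å at the product end of the path. The computed transition state has S2-C6 measuring 2.67 Å at the transition state. The forecast of 2.50 Å for S2-C6 was 0.17 Å too short.

How far has each bond come? The bond orders are of Wiberg's kind, in the IAO basis and the charges are IAO charges, at B3LYP-D3(BJ)/ma-def2-SVP (with p functions on hydrogen). The saddle point carries an S2-C6 bond order of 0.28 at the transition state and a C6-Cl1 bond order of 0.34. Measured along the way, S2-C6 has covered 30% of the way to its product bond order, and C6-Cl1 has covered 63% of the way to its product bond order. On average the two forming and breaking bonds stand at 47% of their change in bond order. You can also note a synchronicity of 0.65 at the transition state. So what does the transition state look like as a whole? The blind forecast that the transition state would be late does not hold: this is a central transition state. Along the path the bonds change in one stage.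

Where does the charge go? At the reactant end you find S2 with a charge of 0.00 e at the reactant end of the path and Cl1 with a charge of -0.22 e. At the transition state you find S2 with a charge of 0.16 e at the transition state and Cl1 with a charge of -0.73 e. Counted by molecule, partner A has given up 0.23 e of charge at the transition state, and partner B has taken up 0.23 e of charge at the transition state. Which pair of frontier orbitals lies closer? The gap from the HOMO of partner B to the LUMO of partner A at B3LYP-D3(BJ)/ma-def2-SVP (with p functions on hydrogen), 8.7 eV, is larger than the gap from the HOMO of partner A to the LUMO of partner B at B3LYP-D3(BJ)/ma-def2-SVP (with p functions on hydrogen), 6.3 eV.

Now for the energy. What follows is electronic energy at B3LYP-D3(BJ)/def2-TZVP on geometries from B3LYP-D3(BJ)/ma-def2-SVP (with p functions on hydrogen) in a conductor-like polarizable continuum model of acetonitrile wherever nothing else is named, with each barrier counted from the separated molecules; the geometries were optimised in that medium too. Which partner pays for the change of shape? The electronic distortion energy of partner B at B3LYP-D3(BJ)/ma-def2-SVP (with p functions on hydrogen) in a conductor-like polarizable continuum model of acetonitrile, 22.5 kcal/mol, is larger than that of partner A, 0.1 kcal/mol. What comes back from the contact between them? The 0.1 kcal/mol of electronic energy to distort partner A, the 22.5 kcal/mol of electronic energy to distort partner B and the electronic interaction energy of -9.3 kcal/mol between them add up to the barrier of 13.3 kcal/mol in electronic energy above the separated molecules at B3LYP-D3(BJ)/ma-def2-SVP (with p functions on hydrogen) in a conductor-like polarizable continuum model of acetonitrile.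

One number is left, the height of the climb itself. The calculation gives a 16.2 kcal/mol barrier in electronic energy above the separated molecules at B3LYP-D3(BJ)/def2-TZVP//B3LYP-D3(BJ)/ma-def2-SVP (with p functions on hydrogen) in a conductor-like polarizable continuum model of acetonitrile. The blind forecast of 26.0 kcal/mol for the barrier in electronic energy above the separated molecules at B3LYP-D3(BJ)/def2-TZVP//B3LYP-D3(BJ)/ma-def2-SVP (with p functions on hydrogen) in a conductor-like polarizable continuum model of acetonitrile was 9.8 kcal/mol too high.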